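`CC[N:7]([SiH3:9])[C:6](C)=[O:3]>>CC/[N:7]=[C:6](\C)[O:3][SiH3:9]`

`C[C:6](=[O:3])[N:7](c1cccc(F)c1)[SiH3:9]>>C/[C:6]([O:3][SiH3:9])=[N:7]\c1cccc(F)c1`

As drawn, from left to right, either reaction is a 1,3-shift of a silyl group from nitrogen to oxygen.

The two structures differ at a single place, the group on N7: an ethyl group in the ethyl member, a 3-fluorophenyl group in the 3-fluorophenyl member. Each reactant is an acetamide. Its nitrogen N7 bears that group, a silyl group through Si9, and the acetyl carbon C6, which in turn carries the carbonyl oxygen O3 and a methyl group. The bond changes are the same for both reactions. Si9-O3 forms and Si9-N7 breaks. N7-C6 rises to a double bond, and C6-O3 drops to a single bond. The varied group sits directly on a reacting atom: N7 loses its bond to silicon and keeps its bond to that group. In the ethyl member this bond runs to a methylene carbon; in the 3-fluorophenyl member it runs to a ring carbon, and the fluorine stands meta to that carbon. Each product is a silyl imidate, in which C6 is double-bonded to N7 and singly bonded to O3, O3 bears the silyl group, and N7 bears the ethyl or 3-fluorophenyl group.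

Either member's barrier starts from the reactant at its lowest located minimum; the level and the medium stay the same throughout: B3LYP-D3(BJ)/def2-SVP, in the gas phase; no lower barrier is named where the two lie within 1.0 kcal/mol; both kinds of energy are computed on one set of geometries, optimised at B3LYP-D3(BJ)/def2-SVP, with the harmonic frequencies from there; 298.15 K and 1 atm, ideal gas, are the conditions of the free energies.

The ethyl member's barrier stands at 13.6 kcal/mol and the 3-fluorophenyl member's at 12.2 kcal/mol in electronic energy; between the two lies a gap of 1.4 kcal/mol, the 3-fluorophenyl member being the lower.

In free energy one finds a barrier of 12.8 kcal/mol for the ethyl member and of 13.4 kcal/mol for the 3-fluorophenyl member: 0.6 kcal/mol apart, and so too close to call.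

The barriers move by -0.8 kcal/mol for the ethyl member and by +1.2 kcal/mol for the 3-fluorophenyl member between electronic energy and free energy; with its sign, as the 3-fluorophenyl member's barrier less the ethyl member's, the gap reads -1.4 kcal/mol and then +0.6 kcal/mol: a move of 2.0 kcal/mol.

With 236 pairs of 163 reactions of this class counted, barriers move by 0.6 kcal/mol in the median, gaps by 0.5 kcal/mol, each taken without its sign; in eight of ten pairs the gap moves by 1.2 kcal/mol at most; where the gap is called in electronic energy, in 158 pairs, the order holds in free energy in 127, turns in 2 and is too close to call in 29; this pair is among those counted.

Turning to a further pair of the class, the estimate of the gap in free energy is the gap in electronic energy, to within 1.2 kcal/mol in eight cases of ten; against a gap's 0.5 kcal/mol, a barrier's own median move is 0.6 kcal/mol: more, but not twice as much; these numbers leave aside how near the harmonic treatment comes to the truth.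

This pair's own move of the gap, 2.0 kcal/mol, lies beyond the 1.2 kcal/mol that covers eight cases of ten; and the order that is called in electronic energy cannot be called in free energy.

How often such an estimate holds was counted on some computed cases of the class; for further cases it may hold less often.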